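Where between reactant and product does the transition state lie in the step `C[C:8]([CH3:9])=[CH:6][C-:5](C)[N+:7]#[C:1]c1cccc(C#N)c1>>C[C:8](=[CH2:9])/[CH:6]=[C:5](C)\[N:7]=[CH:1]\c1cccc(C#N)c1`?

As drawn, from left to right, this step is a [1,6] shift of hydrogen from a methyl group, cis to the dipole on the far carbon of the vinyl group, to the nitrile carbon of a C-vinyl nitrile ylide, giving a 2-azatriene.

The drawn reactant can be read atom by atom. C9 is a methyl carbon on C8, and C8 carries a second methyl group and is double-bonded to C6. C6 carries one hydrogen and joins C5. C5 bears a further methyl group and the formal negative charge, and it is bonded to N7, which bears the formal positive charge. At the far end of this chain of six atoms stands C1, triple-bonded to N7 and attached to a phenyl ring with a cyano group on it. The hydrogen H9 has to cross from one end of the chain to the other: H9-C1 forms and H9-C9 breaks. The drawing of the product also demands a shift along the chain: C9-C8 rises to a double bond, C6-C5 rises to a double bond, C8-C6 drops to a single bond, and N7-C1 drops to a double bond. Three questions are open. How far has each bond to H9 come at the saddle point? Has the chain changed in step with them? Does H9 take charge with it on the way?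

The bond orders are of Wiberg's kind, in the IAO basis and the charges are IAO charges, at B3LYP-D3(BJ)/def2-SVP.

In the optimised saddle point H9 stands between the two carbons, with H9-C1 at 1.43 Å and H9-C9 at 1.30 Å at the transition state. The matching bond orders are an H9-C1 bond order of 0.39 and an H9-C9 bond order of 0.54. Which of the two has come further? At the transition state, H9-C9 and H9-C1 are about equally far along: H9-C1 stands at 42% of its change in bond order at the transition state, and H9-C9 stands at 43% of its change in bond order. The calculation assigns the step a synchronicity of 0.99 at the transition state, and the saddle point is central.

Along the chain, the same structure has a C9-C8 bond order of 1.23 at the transition state and a C6-C5 bond order of 1.26. Beside these stand a C8-C6 bond order of 1.54 and a C5-N7 bond order of 1.43. Along the path the bonds change in one stage.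

As for the charge, H9 starts with a charge of 0.14 e on H9 at the reactant end of the path and travels with a charge of 0.13 e on H9 at the transition state. The receiving atom C1 starts with a charge of -0.09 e on C1 at the reactant end of the path and reaches a charge of -0.01 e on C1 at the transition state.

What remains is the energy of the passage. Unless something else is named, an energy here is an enthalpy at ωB97M-V/def2-TZVP on geometries from B3LYP-D3(BJ)/def2-SVP in the gas phase and a barrier is counted from the reactant at its lowest located minimum. The calculation gives the step an 11.4 kcal/mol barrier at ωB97M-V/def2-TZVP//B3LYP-D3(BJ)/def2-SVP in the gas phase, in enthalpy, above the reactant at its lowest located minimum. Its end point comes out at a reaction energy of -25.9 kcal/mol at ωB97M-V/def2-TZVP//B3LYP-D3(BJ)/def2-SVP in the gas phase, in enthalpy, between the reactant and the product, each at its lowest located minimum.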